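`C[C:10](C)=[CH:4]CC#N.C1CC1[C:8](=[O:5])[O:7][OH:1]`

In this pair the double bond carries two methyl groups on C10 in both members, and the members part only at C4. In `C[C:10](C)=[CH:4]CC#N` a cyanomethyl group stands on C4, with one methylene carbon between C4 and the cyano group. In `C[C:10](C)=[CH:4]Br` a bromine atom is bonded directly to C4. The oxygen source in both cases is `O=C(OO)C1CC1`, and the reaction of the cyanomethyl member is drawn as `C[C:10](C)=[CH:4]CC#N.C1CC1[C:8](=[O:5])[O:7][OH:1]>>C[C:10]1(C)[C@H:4](CC#N)[O:1]1.C1CC1[C:8]([OH:5])=[O:7]`. Reading the labels, C10-O1 and C4-O1 form, O1-O7 and O1-H1 break, and H1-O5 forms. C10-C4 drops to a single bond, C8-O5 drops to a single bond, and O7-C8 rises to a double bond. The varied group therefore stands on an atom that forms a new bond to O1.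

The forecaster pictured an electrophilic attack on the double bond, and it expected the barrier to climb as electron density was pulled away from that bond. It reasoned that bromine on a reacting carbon would depress the nucleophilicity of the alkene considerably. It thought a cyano group one carbon removed would do so to a lesser degree. The bromo member should therefore have the higher barrier, and the forecaster named a figure for the gap that would separate the two.

What follows is electronic energy at ωB97M-V/def2-TZVP on geometries from B3LYP-D3(BJ)/def2-SVP in the gas phase, with each barrier counted from the separated molecules, wherever nothing else is named. On the direction of the effect, the blind forecast that the cyanomethyl member would have the lower barrier holds: the barrier in electronic energy above the separated molecules at ωB97M-V/def2-TZVP//B3LYP-D3(BJ)/def2-SVP in the gas phase for the cyanomethyl member, 20.6 kcal/mol, is lower than that for the bromo member, 24.5 kcal/mol. The blind forecast of 3.0 kcal/mol for the gap by which the cyanomethyl member would lie below the other, both barriers taken in electronic energy above the separated molecules at ωB97M-V/def2-TZVP//B3LYP-D3(BJ)/def2-SVP in the gas phase, came out 0.9 kcal/mol too small, which counts as a hit. In the calculation, the barrier in electronic energy above the separated molecules at ωB97M-V/def2-TZVP//B3LYP-D3(BJ)/def2-SVP in the gas phase of the cyanomethyl member lies 3.9 kcal/mol below that of the bromo member. For comparison, the barrier in electronic energy above the separated molecules at B3LYP-D3(BJ)/def2-SVP in the gas phase for the cyanomethyl member, 9.0 kcal/mol, is lower than that for the bromo member, 12.6 kcal/mol.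

The transition states come next. By bond order is meant the Wiberg bond order in the IAO basis, at B3LYP-D3(BJ)/def2-SVP. The transition state is early in both members. The varied group stands on C4, and the question goes to C4-O1. Here the calculation has it that the share of its change in bond order that C4-O1 has made at the transition state of the bromo member, 28%, is smaller than that at the transition state of the cyanomethyl member, 37%. Across the double bond lies C10, whose new bond runs to the same oxygen, and the share of its change in bond order that C10-O1 has made at the transition state of the bromo member, 38%, is larger than that at the transition state of the cyanomethyl member, 26%. For the remaining bonds, the two members are about the same in the mean share of their change in bond order that the several forming and breaking bonds have made, the share of its change in bond order that H1-O5 has made, the share of its change in bond order that O1-H1 has made, the share of its change in bond order that O1-O7 has made and the synchronicity, all at the transition state.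

Each member's bonds can also be set against one another. At the transition state of the bromo member, O1-O7 is further along than C4-O1, and at the transition state of the bromo member, O1-H1 is less advanced than C10-O1. O1-O7 is further along than C10-O1 at the transition state of the cyanomethyl member, and at the transition state of the cyanomethyl member, C4-O1 is further along than O1-H1.

On the product side of the step, the reaction energy in electronic energy between the separate, relaxed molecules of the two sides at ωB97M-V/def2-TZVP//B3LYP-D3(BJ)/def2-SVP in the gas phase for the cyanomethyl member, -53.6 kcal/mol, is lower than that for the bromo member, -52.2 kcal/mol.

Does the barrier go along with the share of change in bond order at C10-O1?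

In this pair the lower barrier in electronic energy above the separated molecules at ωB97M-V/def2-TZVP//B3LYP-D3(BJ)/def2-SVP in the gas phase goes with the smaller share of its change in bond order that C10-O1 has made at the transition state.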